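On the board stands `[CH:9]#[N+:2][CH2-:4].C/[CH:8]=[CH:1]/OC(F)(F)F>>C[C@@H:8]1[CH2:4][N:2]=[CH:9][C@H:1]1OC(F)(F)F`. C1 carries the trifluoromethoxy group through its oxygen, and its neighbour C8 carries a methyl group. In the other partner, C9 holds one hydrogen and is triple-bonded to N2, which bears the formal positive charge. C4, on the other side of N2, is a methylene end with the formal negative charge. Reading across the arrow, C9-C1 forms, C4-C8 forms, N2-C9 drops to a double bond, and C1-C8 drops to a single bond. The product holds a five-membered ring with one nitrogen in it.

As drawn, from left to right, this step is a 1,3-dipolar cycloaddition of a nitrile ylide to an alkene.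

The forecaster reasoned that an electron-rich dipole should prefer electron-poor partners. It thought the weak donation and inductive pull of the trifluoromethoxy group should leave the alkene roughly neutral. The forecaster argued that C4 would be the most nucleophilic end of the dipole (probably a mistake, since in a simple nitrile ylide that end is usually the nitrile carbon, here C9) and that C8 would be the less electrophilic alkene carbon. It also expected the methyl group on C8 to sit near the incoming carbon. The forecaster concluded that these effects should lift the barrier somewhat above that of the parent dipole. The forecaster expected the step to run downhill, since two pi bonds should give way to two sigma bonds. It thought the loss of the high-energy dipole should add to that release. The substituents on the alkene should trim some of it at the two new stereocentres.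

For the climb itself, here the level is ωB97M-V/def2-TZVP//B3LYP-D3(BJ)/def2-SVP in the gas phase, energies are told in electronic energy and a barrier is measured from the separated molecules, save where something else is named. The calculation gives a barrier that comes to 10.2 kcal/mol above the separated molecules, in electronic energy at ωB97M-V/def2-TZVP//B3LYP-D3(BJ)/def2-SVP in the gas phase. The blind forecast of 11.0 kcal/mol for the barrier in electronic energy above the separated molecules at ωB97M-V/def2-TZVP//B3LYP-D3(BJ)/def2-SVP in the gas phase came out 0.8 kcal/mol too high, which counts as a hit.

Now we keep the structures and vary the method. On the geometries optimised at B3LYP-D3(BJ)/def2-SVP, the saddle point's and those of the minima on both sides, the barrier in electronic energy above the separated molecules in the gas phase comes to 6.8 kcal/mol at B3LYP-D3(BJ)/def2-SVP, 6.4 kcal/mol at M06-2X/6-31G(d), 10.0 kcal/mol at M06-2X/def2-TZVP, 12.2 kcal/mol at ωB97X-D/def2-TZVP and 10.2 kcal/mol at ωB97M-V/def2-TZVP. Taking these levels in turn, in electronic energy in the gas phase, the change from B3LYP-D3(BJ)/def2-SVP to M06-2X/6-31G(d)//B3LYP-D3(BJ)/def2-SVP moves the barrier, counted from the separated molecules, by 0.4 kcal/mol: the two values count as about the same. Next, in electronic energy in the gas phase, the change from B3LYP-D3(BJ)/def2-SVP to M06-2X/def2-TZVP//B3LYP-D3(BJ)/def2-SVP raises the barrier, counted from the separated molecules, by 3.2 kcal/mol. Then in electronic energy in the gas phase, the change from B3LYP-D3(BJ)/def2-SVP to ωB97X-D/def2-TZVP//B3LYP-D3(BJ)/def2-SVP raises the barrier, counted from the separated molecules, by 5.4 kcal/mol.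

Last we change the surroundings of the molecules. At B3LYP-D3(BJ)/def2-SVP, in electronic energy, a conductor-like polarizable continuum model of acetonitrile in place of the gas phase raises the barrier, counted from the separated molecules, by 2.4 kcal/mol. With the other model of that solvent, at B3LYP-D3(BJ)/def2-SVP, in electronic energy, the SMD (solvation model based on density) continuum model of acetonitrile in place of the gas phase raises the barrier, counted from the separated molecules, by 1.9 kcal/mol. Moving to the other solvent, at B3LYP-D3(BJ)/def2-SVP, in electronic energy, a conductor-like polarizable continuum model of toluene in place of the gas phase raises the barrier, counted from the separated molecules, by 1.3 kcal/mol. Finally, at B3LYP-D3(BJ)/def2-SVP, in electronic energy, the SMD (solvation model based on density) continuum model of toluene in place of the gas phase moves the barrier, counted from the separated molecules, by 0.8 kcal/mol: the two values count as about the same.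

Where does the step lead? The path delivers a reaction energy that comes to -69.4 kcal/mol between the minima at the two ends of the path, in electronic energy at ωB97M-V/def2-TZVP//B3LYP-D3(BJ)/def2-SVP in the gas phase. It also carries a reaction energy that comes to -62.1 kcal/mol between the minima at the two ends of the path, in electronic energy at B3LYP-D3(BJ)/def2-SVP in the gas phase. We also find a reaction energy that comes to -75.8 kcal/mol between the separate, relaxed molecules of the two sides, in electronic energy at ωB97M-V/def2-TZVP//B3LYP-D3(BJ)/def2-SVP in the gas phase. The blind forecast of -62.0 kcal/mol for the reaction energy in electronic energy between the separate, relaxed molecules of the two sides at ωB97M-V/def2-TZVP//B3LYP-D3(BJ)/def2-SVP in the gas phase came out 13.8 kcal/mol too high.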